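Groups at the reacting atoms, as drawn in `[CH2:7]=[N+:9]=[N-:6].CC/[CH:2]=[CH:1]/C=O>>CC[C@@H:2]1[N:6]=[N:9][CH2:7][C@H:1]1C=O`: an ethyl group on C2, an aldehyde group on C1, two hydrogens on C7, and no substituent on the terminal N6. As drawn, from left to right, this step is a 1,3-dipolar cycloaddition of a diazo compound to an alkene.

The left-hand molecule is diazomethane, a chain of three heavy atoms, C7, N9 and N6, with the formal plus charge on N9 and the formal minus charge on N6. The other molecule is an open-chain aldehyde. Its C1-C2 double bond stands directly next to the carbonyl carbon: C1 is bonded to that carbon, C2 to the methylene carbon of the ethyl group, and each of the two alkene carbons carries one hydrogen. The double bond is drawn with the ethyl and aldehyde groups trans.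

Two bonds form. C7-C1 joins the diazo carbon to the alkene carbon that carries the aldehyde group, and N6-C2 joins the terminal nitrogen to the alkene carbon that carries the ethyl group. C7-N9 drops to a single bond, and C1-C2 drops to a single bond. N9-N6 is drawn as a double bond on both sides of the arrow. The carbon-oxygen double bond of the aldehyde group and the ethyl group stay out of the list of changing bonds. In the transition state the aldehyde's carbonyl group is s-trans to the C1-C2 double bond, and the reacting atoms form a ring of five atoms.

New in the product is a five-membered ring that holds a nitrogen-nitrogen double bond and no formal charges. C1 and C2 are now stereocentres, drawn with defined configurations, C1 bearing the aldehyde group and C2 the ethyl group.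

Both barriers are electronic energies in the gas phase, counted from the separated molecules, on geometries from B3LYP-D3(BJ)/def2-SVP. This step's barrier reads 18.2 kcal/mol at B3LYP/def2-SVP and 11.8 kcal/mol at B3LYP-D3(BJ)/def2-SVP, a move by -6.4 kcal/mol. That move has a median of -8.4 kcal/mol in its class (633 steps computed alike) and runs from -10.2 kcal/mol to -6.8 kcal/mol in eight of ten: this step lies over the upper end of that span. In eight of ten or more of these steps the class's median, added to the barrier at B3LYP/def2-SVP, gave the barrier at B3LYP-D3(BJ)/def2-SVP to within 1.8 kcal/mol: on a next step of the class computed alike allow for that much. Held against this step: the sum, 9.8 kcal/mol, lies 2.0 kcal/mol from the barrier at B3LYP-D3(BJ)/def2-SVP, 11.8 kcal/mol: outside the allowance.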